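`C[C:5]#[N+:7][O-:4].C[CH:8]=[S:1]>>C[C:5]1=[N:7][O:4][C@@H:8](C)[S:1]1`

`C[C:5]#[N+:7][O-:4].[CH2:8]=[S:1]>>C[C:5]1=[N:7][O:4][CH2:8][S:1]1`

The two reactions shown share their class: either one, taken from left to right as drawn, is a 1,3-dipolar cycloaddition of a nitrile oxide to a thiocarbonyl group.

The single change between the two structures is the group on C8: the methyl member has a methyl group there, the hydrogen member a hydrogen. On the left-hand side of each reaction stand two separate molecules, a nitrile oxide with the chain C5, N7, O4 and a thiocarbonyl compound with the double bond S1-C8. The right-hand side is one molecule with a ring of five atoms: C5, N7, O4, C8, S1. Two bonds are new there, C5-S1 and O4-C8. C5-N7 drops from a triple to a double bond, and S1-C8 drops to a single bond. The formal charges on N7 and O4 are gone. The changed group stands directly on C8, an atom whose bonds change: on the left-hand side C8 is the thiocarbonyl carbon, on the right-hand side the ring carbon between O4 and S1.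

One definition serves both members: right-hand side less left-hand side, taken between the separate, relaxed molecules of the two sides; neither kind of energy has structures of its own: structures and harmonic frequencies are those of B3LYP-D3(BJ)/def2-SVP; a difference of 1.0 kcal/mol or less is too close to call; above that, the lower reaction energy is the more negative or less positive one; what is compared throughout is the reaction energy at B3LYP-D3(BJ)/def2-SVP in the gas phase; zero-point correction means adding, for each molecule, the energy that its harmonic vibrations keep at absolute zero.

The reaction energies in electronic energy are -41.8 kcal/mol (the methyl member) and -43.1 kcal/mol (the hydrogen member): a difference of 1.3 kcal/mol, and the hydrogen member lies lower.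

The methyl member's reaction energy in the zero-point-corrected energy amounts to -37.9 kcal/mol, the hydrogen member's to -38.7 kcal/mol; neither is named as the lower, since 0.8 kcal/mol is too close to call.

Subtracting the methyl member's reaction energy from the hydrogen member's gives the energy of a formal exchange: the hydrogen member's reaction forwards, the methyl member's backwards.

The shifts from electronic energy to the zero-point-corrected energy are +3.9 kcal/mol (the methyl member) and +4.4 kcal/mol (the hydrogen member); that takes the difference from -1.3 kcal/mol to -0.8 kcal/mol: a change of 0.5 kcal/mol.

Within the class (83 counted pairs from 59 reactions), the median shift of a reaction energy is 3.6 kcal/mol in size, the median change of a difference 0.8 kcal/mol; eight in ten differences change by 1.2 kcal/mol or less; ranking is possible in electronic energy for 55 pairs: in the zero-point-corrected energy the ranking comes out the same in 52, opposite in none, too close to call in 3; this pair was itself counted.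

For a pair of the class that was not counted, the difference in electronic energy is kept as the estimate in the zero-point-corrected energy, with 1.2 kcal/mol either way covering eight cases out of ten; the lower member stays the lower in 52 of 55 pairs that can be ranked; single reaction energies are shifted at least twice as much, 3.6 kcal/mol against 0.8 kcal/mol in the median; agreement between the two settings is counted; the accuracy of the harmonic treatment is a separate matter.

For this pair the rule is off by 0.5 kcal/mol, a miss within the 1.2 kcal/mol that covers eight pairs in ten; the ranking that can be given in electronic energy, with the hydrogen member lower, is too close to call in the zero-point-corrected energy.

How often such an estimate holds was counted on some computed cases of the class; for further cases it may hold less often.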